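Start with what sits on the reacting atoms in `CC[C:5]#[N+:9][O-:8].C[C:6](C1CC1)=[CH2:1]>>CC[C:5]1=[N:9][O:8][CH2:1][C@:6]1(C)C1CC1`. The nitrile carbon C5 carries an ethyl group and is joined to N9, which carries O8. On the alkene, C1 is a bare methylene end, while C6 bears a methyl group and, in this drawing, the cyclopropyl group. C5-C6 and O8-C1 are the two bonds that form, and the reacting atoms make a ring of five atoms at the transition state. The C6-C1 double bond drops to a single bond, and the C5-N9 triple bond drops to a double bond. That gives `CC[C:5]1=[N:9][O:8][CH2:1][C@:6]1(C)C1CC1`, where C6 is bonded to C5, C1, the methyl group and the group that varies.

The seven members differ in that one group on C6, right on a reacting carbon. It is attached through carbon in the cyclopropyl, formyl and trifluoromethyl members, through sulfur in the methylthio and methylsulfonyl members, through oxygen in the ethoxy member and through nitrogen in the acetamido member, drawn here as `C=C(C)NC(C)=O`.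

The forecaster reasoned that this orientation would suit an acceptor on C6 and that a donor there would make it expensive. It expected that the formyl group would sit lowest as a small, conjugating acceptor. It reasoned that the methylsulfonyl group would come next and that the trifluoromethyl group would come third with inductive withdrawal alone. Among the donors it expected that methylthio would cost least because its polarisable sulfur could ease the charge at C6. It expected that cyclopropyl would come next and that acetamido would stand above it. It reasoned that ethoxy would be highest as the strongest pure donor.

Now to the calculation: here the level is ωB97M-V/def2-TZVP//B3LYP-D3(BJ)/def2-SVP in the gas phase, energies are told in electronic energy and a barrier is measured from the complex of the two partners, save where something else is named. The blind forecast that the barriers would rise in the order the formyl member, the methylsulfonyl member, the trifluoromethyl member, the methylthio member, the cyclopropyl member, the acetamido member and the ethoxy member does not hold: in rising order of the barrier in electronic energy above the complex of the two partners at ωB97M-V/def2-TZVP//B3LYP-D3(BJ)/def2-SVP in the gas phase: the formyl member, 17.1 kcal/mol; the methylsulfonyl member, 18.4 kcal/mol; the trifluoromethyl member, 20.3 kcal/mol; the cyclopropyl member, 22.5 kcal/mol; the methylthio member, 23.6 kcal/mol; the ethoxy member, 24.7 kcal/mol; the acetamido member, 28.6 kcal/mol. The seven barriers span a range of 11.5 kcal/mol between the lowest and the highest value of the barrier in electronic energy above the complex of the two partners at ωB97M-V/def2-TZVP//B3LYP-D3(BJ)/def2-SVP in the gas phase in the series. Beside it stands a range of 11.1 kcal/mol between the lowest and the highest value of the barrier in electronic energy above the complex of the two partners at B3LYP-D3(BJ)/def2-SVP in the gas phase in the series.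

For the bonds themselves, bond orders are Wiberg bond orders in the IAO basis, at B3LYP-D3(BJ)/def2-SVP. The transition state is early in all seven members. On average the two forming bonds stand at 33% of their change in bond order at the transition state of the acetamido member, and on average the two forming bonds stand at 29% of their change in bond order at the transition state of the cyclopropyl member. C5-C6 and O8-C1 are about equally far along at the transition state of the trifluoromethyl member, with a synchronicity of 1.00 at the transition state of the trifluoromethyl member. At the transition state of the methylsulfonyl member, O8-C1 and C5-C6 are about equally far along, with a synchronicity of 0.97 at the transition state of the methylsulfonyl member. Elsewhere the calculation has a synchronicity of 0.90 at the transition state of the ethoxy member and a synchronicity of 0.91 at the transition state of the formyl member.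

A chemist looking at these saddle points would next check the distances, beginning at the carbon that holds the varied group. In rising order of the length of C5-C6 at the transition state: the ethoxy member, 2.14 Å; the methylthio member, 2.20 Å, and the acetamido member, 2.21 Å, and the cyclopropyl member, 2.21 Å, about the same; the formyl member, 2.25 Å, and the methylsulfonyl member, 2.25 Å, and the trifluoromethyl member, 2.26 Å, about the same. Does this distance go along with the barrier?

Among the seven members, in fourteen of the fifteen pairs that differ in both, the lower barrier in electronic energy above the complex of the two partners at ωB97M-V/def2-TZVP//B3LYP-D3(BJ)/def2-SVP in the gas phase goes with the longer C5-C6 distance at the transition state, in the other one with the shorter; in six further pairs the barrier differs though that distance does not.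

Now O8-C1, at the methylene end. In rising order of the length of O8-C1 at the transition state: the formyl member, 2.11 Å, and the methylsulfonyl member, 2.11 Å, about the same; the acetamido member, 2.17 Å, and the trifluoromethyl member, 2.19 Å, about the same; the methylthio member, 2.24 Å, and the ethoxy member, 2.26 Å, and the cyclopropyl member, 2.27 Å, about the same. And does O8-C1 go along with the barrier?

Among the seven members, in thirteen of the sixteen pairs that differ in both, the lower barrier in electronic energy above the complex of the two partners at ωB97M-V/def2-TZVP//B3LYP-D3(BJ)/def2-SVP in the gas phase goes with the shorter O8-C1 distance at the transition state, in the other three with the longer; in five further pairs the barrier differs though that distance does not.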